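We begin at the reactant end of the path, with the two molecules as drawn: `CC(=O)[C:9]#[N+:1][S-:2].CS[CH:3]=[CH2:4]>>CS[C@@H:3]1[C:9](C(C)=O)=[N:1][S:2][CH2:4]1`. Take the left-hand molecule. C9 carries the acetyl group and is joined to N1 by a triple bond. N1 bears the positive formal charge, and S2, bonded to N1, bears the negative one. N1 stands in the middle, so C9, N1 and S2 make a chain of three atoms whose two ends are C9 and S2. Now take the right-hand molecule. C3 carries the methylthio group and is joined by a double bond to C4, a methylene end.

The step drawn here, read from left to right, is a 1,3-dipolar cycloaddition of a nitrile sulfide to an alkene.

Compare the two sides of the arrow and you can read off the bond changes. Two bonds form, C9-C3 and S2-C4. So the carbon with the methylthio group goes to C9, and the methylene end goes to S2. C3-C4 drops to a single bond. C9-N1, triple on the left, is drawn double on the right. The product holds a five-membered ring. Walk round it and you meet C3, C9, N1, S2 and C4, and then you are back at C3. The acetyl group stays on C9, the methylthio group stays on C3, and the product as drawn carries no formal charges.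

A word on the numbers you are about to meet. What follows is electronic energy at B3LYP-D3(BJ)/def2-SVP in the gas phase wherever nothing else is named, with each barrier counted from the complex of the two partners. The bond orders are of Wiberg's kind, in the IAO basis and the charges are IAO charges.

Now keep your eye on two pairs of atoms, C9 with C3 and S2 with C4. At 25% of the stretch of the path in which the bonds change the electronic energy at B3LYP-D3(BJ)/def2-SVP in the gas phase is 9.8 kcal/mol above the complex of the two partners, with C9-C3 at 2.29 Å (bond order 0.19), S2-C4 at 2.90 Å (0.16).

Where does the transition state lie? The transition state comes at 33% of the stretch of the path in which the bonds change.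

How far have the bond changes come there? Judged by how far the bond changes have come at the transition state, 26% on average (under 40% early, over 60% late), the transition state is early; the per cent of the stretch says where it lies on the way, which is another measure.

And how high is that pass? The calculation gives a barrier of 10.4 kcal/mol in electronic energy above the complex of the two partners at B3LYP-D3(BJ)/def2-SVP in the gas phase. Beside it stands a barrier of 12.9 kcal/mol in electronic energy above the complex of the two partners at ωB97M-V/def2-TZVP//B3LYP-D3(BJ)/def2-SVP in the gas phase. The path has a single stage.

And where do C9-C3 and S2-C4 stand on the far side of the transition state? At 77% of the stretch of the path in which the bonds change the electronic energy at B3LYP-D3(BJ)/def2-SVP in the gas phase is 14.0 kcal/mol below the complex of the two partners, with C9-C3 at 1.59 Å (bond order 0.91), S2-C4 at 2.46 Å (0.76).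

At 77% of that stretch the path is not yet at its end: the energy there lies 26.6 kcal/mol above the minimum at the product end of the path. For the whole step you have a reaction energy in electronic energy between the minima at the two ends of the path at B3LYP-D3(BJ)/def2-SVP in the gas phase that comes to -40.6 kcal/mol. For steps of this kind the more reliable ωB97M-V/def2-TZVP puts the reaction energy about 10 kcal/mol lower than B3LYP-D3(BJ)/def2-SVP does, which would make it about -51 kcal/mol for this step.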